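`O=[c:2]1[o:8][c:3](-c2ccccc2)[n:7][n:4]1-c1ccoc1`

Keep two bonds in view, C3-O8 and N4-C2, as you read this reaction: `O=[c:2]1[o:8][c:3](-c2ccccc2)[n:7][n:4]1-c1ccoc1>>O=[C:2]=[O:8].c1ccc([C:3]#[N+:7][N-:4]c2ccoc2)cc1`. As drawn, from left to right, this step is a loss of carbon dioxide from a 1,3,4-oxadiazol-2(3H)-one to a nitrile imine. What has to be broken, and what has to be made? C3-O8 and N4-C2 both break, and no two atoms that stand apart on the left are bonded to each other on the right.

What is the molecule on the left? It is `O=[c:2]1[o:8][c:3](-c2ccccc2)[n:7][n:4]1-c1ccoc1`, a five-membered ring of two carbons, two nitrogens and one oxygen. C2 carries the carbonyl oxygen outside the ring and is bonded to O8 and N4. C3 is bonded to O8, carries a phenyl ring, and is joined to N7 by a double bond. N4 is bonded to N7 and carries a furan ring, attached through a furan carbon with one ring carbon between it and the furan oxygen.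

And what do you have on the right? Two molecules, and each ring atom ends up in one of them: C2 and O8 in the first, C3, N7 and N4 in the second. The first is `O=[C:2]=[O:8]`, carbon dioxide, where C2 holds O8 and the former carbonyl oxygen, and C2-O8 rises to a double bond. The second is `[C:3](#[N+:7][N-:4]c1ccoc1)c1ccccc1`, a chain of C3, N7 and N4 with the phenyl ring on C3 and the furan ring on N4. C3-N7 is drawn there as a triple bond. Where do the formal charges lie? The reactant carries none. On the right, N7 bears a positive formal charge and N4 a negative one.

The comparison is of electronic energies in the gas phase; the two levels differ in how the energy is computed, not in the structures: the geometries are those of B3LYP-D3(BJ)/def2-SVP; a reaction energy is the difference between the separate, relaxed molecules of the two sides. This step's reaction energy reads 47.4 kcal/mol at M06-2X/def2-TZVP and 51.1 kcal/mol at ωB97M-V/def2-TZVP; that is a shift of +3.7 kcal/mol. Among the 111 steps counted for this class, shifts run from +1.6 kcal/mol to +3.8 kcal/mol in eight cases of ten, with a median of +2.5 kcal/mol; this step is among those counted and lies inside that span. For a further step of this class, its reaction energy at M06-2X/def2-TZVP plus 2.5 kcal/mol stands for the one at ωB97M-V/def2-TZVP, usually to within 1.3 kcal/mol (how far that span reaches from its median); such a margin covers the move from one level to the other and says nothing of the error left at the second. Worked on this step, 47.4 kcal/mol plus 2.5 kcal/mol makes 49.9 kcal/mol, where ωB97M-V/def2-TZVP gives 51.1 kcal/mol; the difference, 1.2 kcal/mol, is inside the margin.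

How often such an estimate holds was counted on some computed cases of the class; for further cases it may hold less often.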